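Take the step as drawn, and look at which groups sit on the reacting atoms: `[H]/[N:1]=[CH:7]\C.C[C:3](=O)[C:9](N)=O>>C[C:3](=O)[C@H:7](C)[NH:1][C:9](N)=O`. In this step, as in every member of its class, a carbon-carbon bond forms, a carbon-nitrogen bond forms, a carbon-carbon bond breaks and a carbon-nitrogen double bond becomes a single bond; the members are steps that start from two molecules, all from a public data set and recomputed here. The class takes in which changing bonds share an atom and leaves out all else in a structure; in size the members go up to 10 non-hydrogen atoms.

What do you have on the left? One molecule is an imine: C7 carries one hydrogen and a methyl group and is double-bonded to N1, and N1 carries one hydrogen. The other molecule has two carbonyl carbons joined directly to each other. C3 is a ketone carbon with a methyl group on it, and C9 is an amide carbon with its oxygen and an amino group. Which atoms are to be joined? The ketone carbon meets the imine carbon, and the amide carbon meets the imine nitrogen. C3-C7 forms, C9-N1 forms, C9-C3 breaks, and C7-N1 drops to a single bond. At the saddle point you have C3, C7, N1 and C9 in a ring of four atoms. And what is new in the product? C7 is a stereocentre bearing a hydrogen, a methyl group, C3 and N1. N1 bears one hydrogen and links C7 to C9. C9 now stands between two nitrogen atoms, and the ketone carbon C3 has C7 as its neighbour.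

Gas phase, electronic energies, barriers from the separated molecules; the geometries come from B3LYP-D3(BJ)/def2-SVP. This step's barrier is 77.6 kcal/mol at B3LYP/def2-SVP and 70.8 kcal/mol at B3LYP-D3(BJ)/def2-SVP: it moves by -6.8 kcal/mol. Of its class 44 steps are computed alike: for them that move has a median of -6.8 kcal/mol, and eight of ten lie between -8.2 kcal/mol and -5.1 kcal/mol: this step lies inside that span. Take the barrier at B3LYP/def2-SVP of a next step computed alike and add the median of its class; the barrier at B3LYP-D3(BJ)/def2-SVP should lie within 1.7 kcal/mol of that: in the class itself that held for eight of ten or more of the steps. If nothing is added, this step's barrier at B3LYP/def2-SVP is 6.8 kcal/mol off the one at B3LYP-D3(BJ)/def2-SVP; once the median is added the distance is 0.0 kcal/mol (the sum: 70.8 kcal/mol): within the allowance. This step is one of the 44 steps counted.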